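The reactant `[H]/[N:6]=[CH:2]/C(N)(N)[CH:1](O)[OH:4]` carries three functional regions on a short carbon chain. C1 bears two hydroxyl groups and the hydrogen H1; one of those hydroxyl groups is O4 with its hydrogen H4. The neighbouring carbon is quaternary and holds two amino groups. On its other side sits the imine, C2 doubly bonded to N6, each of them with one hydrogen. The product `[NH2:6][CH2:2]C(N)(N)[C:1](=[O:4])O` has a carboxylic acid group at C1 and an aminomethyl group built from C2 and N6. Reading the two drawings against each other, C1-H1 breaks and C2-H1 forms, while O4-H4 breaks and N6-H4 forms. C1-O4 rises to a double bond, and C2-N6 drops to a single bond. The reacting atoms form a ring of six atoms at the transition state.

From the structures alone, the forecaster reasoned that the imine nitrogen would be the readier acceptor and the hydroxyl hydrogen the more mobile of the two. It therefore expected the new bond at nitrogen to develop ahead of the new bond at carbon. The forecaster pictured the nitrogen taking up its hydrogen and thereby making C2 a stronger puller on H1, with the oxygen expected to feed electron density into the growing carbonyl group. The forecaster judged the shift of H1 across the quaternary carbon to be the costly part of the motion, and from that it derived its guess for the height of the barrier. The forecaster thought the step would release energy, yet it expected a central transition state. Since one transfer was expected to trail the other, the forecaster concluded that the path should show two stages.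

Before any values are quoted, two conventions: energies are given in electronic energy at B3LYP-D3(BJ)/def2-SVP in the gas phase, unless something else is named, and a barrier is counted from the minimum at the reactant end of the path. In addition, bond orders are Wiberg bond orders in the IAO basis and charges are IAO charges.

The place to look on the way up is the hydrogen H4 between its two heteroatoms, with H1 at C1 as the reference. In the calculation, 23% into the stretch of the path in which the bonds change, the electronic energy at B3LYP-D3(BJ)/def2-SVP in the gas phase stands at 36.2 kcal/mol above the minimum at the reactant end of the path; C2-H1 is 1.98 Å long (bond order 0.05), N6-H4 is 1.32 Å long (0.41), C1-H1 is 1.15 Å long (0.84), O4-H4 is 1.26 Å long (0.47). On the sequence of the two new bonds, the blind forecast that N6-H4 would change before C2-H1 along the path holds: along the path C2-H1 lags behind N6-H4. The two bonds to H4 can be asked about as a pair, and here along the path O4-H4 and N6-H4 change together.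

Where does the top of the path lie? The computed profile shows that the transition state lies at 48% of the stretch of the path in which the bonds change. The blind forecast that the transition state would be central holds: judged by how far the bond changes have come, the transition state is central. The height of that point comes out as a 46.1 kcal/mol barrier in electronic energy above the minimum at the reactant end of the path at B3LYP-D3(BJ)/def2-SVP in the gas phase. A single-point energy on the same geometry yields a 50.6 kcal/mol barrier in electronic energy above the minimum at the reactant end of the path at ωB97M-V/def2-TZVP//B3LYP-D3(BJ)/def2-SVP in the gas phase. As to the height, the blind forecast of 31.0 kcal/mol for the barrier in electronic energy above the minimum at the reactant end of the path at B3LYP-D3(BJ)/def2-SVP in the gas phase lies 15.1 kcal/mol under the calculated value.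

Beyond the top, what remains to be looked at is H1 and its two carbon partners, and then the profile as a whole. Regarding the profile, the blind forecast that the path would run in two stages does not hold: the path runs in one stage. At the product end of the stretch the attention goes to the finished aminomethyl group and to the distance that now separates each hydrogen from its former partner: 99% into the stretch of the path in which the bonds change, the electronic energy at B3LYP-D3(BJ)/def2-SVP in the gas phase stands at 1.4 kcal/mol below the minimum at the reactant end of the path; C2-H1 is 1.13 Å long (bond order 0.89), N6-H4 is 1.02 Å long (0.85), C1-H1 is 2.00 Å long (0.03), O4-H4 is 1.79 Å long (0.06).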